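`C[S:4][O:9][C:1]1([C:7]#[C:5]C(F)F)CCCC1`

The sulfur S4 carries a methyl group and is joined through O9 to C1, a carbon of a cyclopentane ring. C1 also bears the alkyne C5-C7, and the outer alkyne carbon C5 carries a difluoromethyl group. The step as drawn is `C[S:4][O:9][C:1]1([C:7]#[C:5]C(F)F)CCCC1>>C[S@:4](=[O:9])[C:5](C(F)F)=[C:7]=[C:1]1CCCC1`. The step drawn here, read from left to right, is a [2,3]-sigmatropic rearrangement of a propargylic sulfenate to an allenyl sulfoxide. C5-S4 forms and C1-O9 breaks. O9-S4 rises to a double bond, C7-C1 rises to a double bond, and the triple bond C5-C7 becomes a double bond.

The forecaster reasoned that the tertiary centre at C1 would give the breaking bond some ionic character, and that this would lower the barrier. The difluoromethyl group was thought to withdraw electron density from C5 and make it a more willing partner for the sulfur. The forecaster concluded that the step should run strongly downhill, because the new sulfur-oxygen double bond should outweigh the sulfur-oxygen single bond and the carbon-oxygen bond given up. The allene was thought to be a reasonable product despite the cost of trading an alkyne for a cumulene.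

The first question is the height of the barrier. The level is ωB97M-V/def2-TZVP//B3LYP-D3(BJ)/def2-SVP in the gas phase, the energies are given in electronic energy and a barrier is counted from the reactant at its lowest located minimum, unless something else is named. At the transition state the reacting atoms form a ring of five atoms, and the calculation gives a barrier that comes to 16.4 kcal/mol in electronic energy above the reactant at its lowest located minimum at ωB97M-V/def2-TZVP//B3LYP-D3(BJ)/def2-SVP in the gas phase. The blind forecast of 18.0 kcal/mol for the barrier in electronic energy above the reactant at its lowest located minimum at ωB97M-V/def2-TZVP//B3LYP-D3(BJ)/def2-SVP in the gas phase came out 1.6 kcal/mol too high, which counts as a hit.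

The kinds of energy come next, starting from this bare electronic energy. With the zero-point energy included, the step has a barrier that comes to 15.2 kcal/mol in electronic energy with zero-point energy above the reactant at its lowest located minimum at ωB97M-V/def2-TZVP//B3LYP-D3(BJ)/def2-SVP in the gas phase. The enthalpy of activation is the difference in enthalpy between the transition state and the reactant, the heat that must go in at constant pressure to reach the saddle point. Here the step has a barrier that comes to 14.8 kcal/mol in enthalpy above the reactant at its lowest located minimum at ωB97M-V/def2-TZVP//B3LYP-D3(BJ)/def2-SVP in the gas phase. The harmonic treatment of free energy gives a barrier that comes to 16.7 kcal/mol in free energy (harmonic, 1 atm) above the reactant at its lowest located minimum at ωB97M-V/def2-TZVP//B3LYP-D3(BJ)/def2-SVP in the gas phase. On the molar standard state the calculation yields a barrier that comes to 16.7 kcal/mol in free energy (harmonic, 1 M) above the reactant at its lowest located minimum at ωB97M-V/def2-TZVP//B3LYP-D3(BJ)/def2-SVP in the gas phase. Treating the low modes after Grimme gives a barrier that comes to 16.0 kcal/mol in free energy (low modes after Grimme, 1 atm) above the reactant at its lowest located minimum at ωB97M-V/def2-TZVP//B3LYP-D3(BJ)/def2-SVP in the gas phase. The molar standard state then brings a barrier that comes to 16.0 kcal/mol in free energy (low modes after Grimme, 1 M) above the reactant at its lowest located minimum at ωB97M-V/def2-TZVP//B3LYP-D3(BJ)/def2-SVP in the gas phase.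

Now the level of theory. One set of structures, the saddle point and the minima on both sides as optimised at B3LYP-D3(BJ)/def2-SVP, gives a barrier in electronic energy above the reactant at its lowest located minimum in the gas phase of 16.6 kcal/mol at B3LYP-D3(BJ)/def2-SVP, 17.1 kcal/mol at B3LYP/6-31G(d), 12.1 kcal/mol at B3LYP-D3(BJ)/def2-TZVP, 18.4 kcal/mol at M06-2X/def2-TZVP and 16.4 kcal/mol at ωB97M-V/def2-TZVP. Taken against the level of the geometries, from B3LYP-D3(BJ)/def2-SVP to B3LYP-D3(BJ)/def2-TZVP//B3LYP-D3(BJ)/def2-SVP the barrier, counted from the reactant at its lowest located minimum, falls by 4.5 kcal/mol; both barriers are in electronic energy in the gas phase. From B3LYP-D3(BJ)/def2-SVP to M06-2X/def2-TZVP//B3LYP-D3(BJ)/def2-SVP the barrier, counted from the reactant at its lowest located minimum, rises by 1.8 kcal/mol; both barriers are in electronic energy in the gas phase. From B3LYP-D3(BJ)/def2-SVP to B3LYP/6-31G(d)//B3LYP-D3(BJ)/def2-SVP the barrier, counted from the reactant at its lowest located minimum, moves by 0.5 kcal/mol: the two values count as about the same; both barriers are in electronic energy in the gas phase.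

The step ends in the allenyl sulfoxide `C[S@](=O)C(=C=C1CCCC1)C(F)F`. The path ends with a reaction energy of -4.6 kcal/mol in electronic energy between the minima at the two ends of the path at ωB97M-V/def2-TZVP//B3LYP-D3(BJ)/def2-SVP in the gas phase. The geometry level assigns a reaction energy of 3.4 kcal/mol in electronic energy between the minima at the two ends of the path at B3LYP-D3(BJ)/def2-SVP in the gas phase. The overall step yields a reaction energy of -4.8 kcal/mol in electronic energy between the reactant and the product, each at its lowest located minimum at ωB97M-V/def2-TZVP//B3LYP-D3(BJ)/def2-SVP in the gas phase. The blind forecast of -17.0 kcal/mol for the reaction energy in electronic energy between the reactant and the product, each at its lowest located minimum at ωB97M-V/def2-TZVP//B3LYP-D3(BJ)/def2-SVP in the gas phase came out 12.2 kcal/mol too low.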